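Read from the drawn structures, `c1csc([C:7]#[N+:4][O-:6])c1.CO/[CH:8]=[CH:3]/C=O>>CO[C@@H:8]1[C:7](c2cccs2)=[N:4][O:6][C@H:3]1C=O` carries a thiophene ring on C7, a methoxy group on C8 and a formyl group on C3, while N4 stands between C7 and O6, with a formal positive charge on N4 and a formal negative charge on O6. As drawn, from left to right, this step is a 1,3-dipolar cycloaddition of a nitrile oxide to an alkene. Two bonds form, C7-C8 and O6-C3, and the atoms C7, N4, O6, C3 and C8 close a ring of five atoms. C8-C3 drops to a single bond, and C7-N4 drops from a triple to a double bond. The formyl group stays on C3, the methoxy group on C8 and the thiophene ring on C7.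

How high is the barrier on the way to that ring? And for one and the same saddle point, which different numbers can be called its barrier, and what separates them? A convention comes first: unless something else is named, an energy here is an electronic energy at ωB97M-V/def2-TZVP on geometries from B3LYP-D3(BJ)/def2-SVP in the gas phase and a barrier is counted from the separated molecules. On this convention the calculation places the step at a barrier of 17.0 kcal/mol at ωB97M-V/def2-TZVP//B3LYP-D3(BJ)/def2-SVP in the gas phase, in electronic energy, above the separated molecules.

The kind of energy is the first choice. With zero-point energy included, the step has a barrier of 17.5 kcal/mol at ωB97M-V/def2-TZVP//B3LYP-D3(BJ)/def2-SVP in the gas phase, in electronic energy with zero-point energy, above the separated molecules, and going from electronic energy to electronic energy with zero-point energy at B3LYP-D3(BJ)/def2-SVP in the gas phase moves the barrier, counted from the separated molecules, by 0.5 kcal/mol: the two values count as about the same. Enthalpy is the next kind, with a barrier of 17.1 kcal/mol at ωB97M-V/def2-TZVP//B3LYP-D3(BJ)/def2-SVP in the gas phase, in enthalpy, above the separated molecules; going from electronic energy to enthalpy at B3LYP-D3(BJ)/def2-SVP in the gas phase moves the barrier, counted from the separated molecules, by 0.1 kcal/mol: the two values count as about the same. The free energy of activation is the difference in Gibbs energy between the saddle point and the separated reactants in their standard state, the quantity that enters the rate constant. The harmonic treatment yields a barrier of 30.4 kcal/mol at ωB97M-V/def2-TZVP//B3LYP-D3(BJ)/def2-SVP in the gas phase, in free energy (harmonic, 1 atm), above the separated molecules. Going from electronic energy to free energy (harmonic, 1 atm) at B3LYP-D3(BJ)/def2-SVP in the gas phase raises the barrier, counted from the separated molecules, by 13.4 kcal/mol. With the low modes treated after Grimme, the same saddle point stands at a barrier of 31.3 kcal/mol at ωB97M-V/def2-TZVP//B3LYP-D3(BJ)/def2-SVP in the gas phase, in free energy (low modes after Grimme, 1 atm), above the separated molecules. Going from electronic energy to free energy (low modes after Grimme, 1 atm) at B3LYP-D3(BJ)/def2-SVP in the gas phase raises the barrier, counted from the separated molecules, by 14.3 kcal/mol. The standard state is the remaining choice, and it brings a barrier of 28.5 kcal/mol at ωB97M-V/def2-TZVP//B3LYP-D3(BJ)/def2-SVP in the gas phase, in free energy (harmonic, 1 M), above the separated molecules. The low-mode treatment on that standard state brings a barrier of 29.4 kcal/mol at ωB97M-V/def2-TZVP//B3LYP-D3(BJ)/def2-SVP in the gas phase, in free energy (low modes after Grimme, 1 M), above the separated molecules. In shifts, going from electronic energy to free energy (harmonic, 1 M) at B3LYP-D3(BJ)/def2-SVP in the gas phase raises the barrier, counted from the separated molecules, by 11.5 kcal/mol. Likewise, going from electronic energy to free energy (low modes after Grimme, 1 M) at B3LYP-D3(BJ)/def2-SVP in the gas phase raises the barrier, counted from the separated molecules, by 12.4 kcal/mol.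

The level of theory is the second choice, with the geometries kept. On the geometries optimised at B3LYP-D3(BJ)/def2-SVP, the saddle point's and those of the minima on both sides, the barrier in electronic energy above the separated molecules in the gas phase comes to 11.6 kcal/mol at B3LYP-D3(BJ)/def2-SVP, 18.1 kcal/mol at M06-2X/6-311+G(d,p), 21.0 kcal/mol at M06-2X/def2-TZVP, 15.4 kcal/mol at ωB97X-D/def2-SVP and 17.0 kcal/mol at ωB97M-V/def2-TZVP. Taken one at a time, set against B3LYP-D3(BJ)/def2-SVP, ωB97X-D/def2-SVP//B3LYP-D3(BJ)/def2-SVP raises the barrier, counted from the separated molecules, by 3.8 kcal/mol; both barriers are in electronic energy in the gas phase. The next comparison runs the same way: set against B3LYP-D3(BJ)/def2-SVP, M06-2X/6-311+G(d,p)//B3LYP-D3(BJ)/def2-SVP raises the barrier, counted from the separated molecules, by 6.5 kcal/mol; both barriers are in electronic energy in the gas phase. The last comparison is of the same form: set against B3LYP-D3(BJ)/def2-SVP, M06-2X/def2-TZVP//B3LYP-D3(BJ)/def2-SVP raises the barrier, counted from the separated molecules, by 9.4 kcal/mol; both barriers are in electronic energy in the gas phase.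

What remains is where the step leads, to `CO[C@@H]1C(c2cccs2)=NO[C@H]1C=O`. The step has a -23.4 kcal/mol reaction energy at B3LYP-D3(BJ)/def2-SVP in the gas phase, in electronic energy, between the minima at the two ends of the path. It also has a -35.0 kcal/mol reaction energy at ωB97M-V/def2-TZVP//B3LYP-D3(BJ)/def2-SVP in the gas phase, in electronic energy, between the minima at the two ends of the path.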